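Exam question: what happens, bond by bond and in energy, in the step `CO[Si:7]OC.Fc1cc(F)cc([SiH3:4])c1>>CO[SiH:7](OC)[SiH2:4]c1cc(F)cc(F)c1`?

Si7-Si4 and Si7-H4 have to form, and Si4-H4 has to break. The step drawn here, read from left to right, is an insertion of a silylene into the Si-H bond of a hydrosilane. Partner A is `CO[Si:7]OC`, which bears Si7, and partner B is `Fc1cc(F)cc([SiH3:4])c1`, which bears H4 and Si4. Si7 carries two methoxy groups and stands with two bonds in the drawing of partner A. In the product it has four: two to oxygen, one to Si4 and one to H4. Si4 carries a phenyl ring with two fluorine atoms, and three hydrogens, one of them H4. H4 moves from Si4 to Si7, and Si4 ends up with the ring, two hydrogens and the new bond to Si7. Several points stay open from the drawing. Does the path pass through an intermediate? How long are the three bonds at the saddle point, and how far has each come? Which partner gives electrons, and what does it cost to bend each into shape?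

The path comes first: along the path the bonds change in one stage. Its saddle point has a single imaginary frequency of 376i cm-1, and the optimised structure there has lengths of 2.37 Å for Si7-Si4 and 1.86 Å for Si7-H4 and 1.71 Å for Si4-H4 at the transition state. The two ends of the path frame these values, with an Si4-H4 distance of 1.49 Å at the reactant end of the path, an Si7-H4 distance of 1.50 Å at the product end of the path and an Si7-Si4 distance of 2.34 Å.

Charges are IAO charges and bond orders are Wiberg bond orders in the IAO basis, at B3LYP-D3(BJ)/def2-SVP. Which of the two new bonds has come further? Si7-Si4 is further along than Si7-H4 at the transition state. In numbers, Si7-Si4 stands at 80% of its change in bond order at the transition state, Si7-H4 stands at 53% of its change in bond order and Si4-H4 stands at 59% of its change in bond order. Where does this place the saddle point between reactant and product? On average the three forming and breaking bonds stand at 64% of their change in bond order, and the saddle point is late. As for the flow of electrons, partner A has given up 0.13 e of charge at the transition state, and partner B has taken up 0.13 e of charge at the transition state.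

Now the energies. Energies are given in electronic energy at ωB97M-V/def2-TZVP//B3LYP-D3(BJ)/def2-SVP in the gas phase and a barrier is counted from the complex of the two partners, unless something else is named. The climb over the saddle point comes out as a barrier of 29.2 kcal/mol in electronic energy above the complex of the two partners at ωB97M-V/def2-TZVP//B3LYP-D3(BJ)/def2-SVP in the gas phase. What does each partner pay for its shape at the saddle point? Here the electronic distortion energy of partner A at B3LYP-D3(BJ)/def2-SVP in the gas phase, 4.2 kcal/mol, is smaller than that of partner B, 30.2 kcal/mol. Against this cost stands an electronic interaction energy of -11.7 kcal/mol between the two distorted partners at the transition state at B3LYP-D3(BJ)/def2-SVP in the gas phase. Where does the step end? The calculation gives a reaction energy that comes to -18.3 kcal/mol in electronic energy between the minima at the two ends of the path at ωB97M-V/def2-TZVP//B3LYP-D3(BJ)/def2-SVP in the gas phase.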